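Start with what hangs on the ring in this reaction: `CN1[CH2:7][CH:4]=[C:3](c2ccc(Cl)cc2)[CH2:9]1>>Cn1[cH:7][cH:4][c:3](-c2ccc(Cl)cc2)[cH:9]1.[H][H]`. On the left is a five-membered ring with one nitrogen, and that nitrogen carries a methyl group. C7 and C9 are the two ring carbons bonded to the nitrogen, and each is a methylene carbon as drawn. H7 stands on C7 and H9 stands on C9, so the two hydrogens that leave are on different carbons with the nitrogen between them. C7 has C4 as its other ring neighbour, and C4 carries one hydrogen. C9 has C3 as its other ring neighbour, and C3 carries the chlorophenyl group, with the chlorine opposite the point of attachment on the benzene ring. C4 and C3 share the one double bond of the ring. So the chlorophenyl group is on the neighbour of C9, and C7 has a plain ring hydrogen on its neighbour.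

On the right are two products: a pyrrole that keeps the methyl group and the chlorophenyl group, and a hydrogen molecule. Each of C7 and C9 has lost one hydrogen, and those two hydrogens are now bonded to each other. Two bonds break, H7-C7 and C9-H9, and one new bond forms, H7-H9. The ring has to be rewritten as well. Drawn with localised double bonds, the pyrrole has C7-C4 risen to a double bond, C3-C9 risen to a double bond, and C4-C3 dropped to a single bond. So the double bond of the left-hand ring has moved, and the ring now holds two of them. The calculation treats all of this as one step, with one saddle point between the ring on the left and the two products. How high is that saddle point?

No structure was relaxed in a solvent: each number there rests on single points at the gas-phase geometries and is set against the gas phase; energies are electronic, at B3LYP-D3(BJ)/def2-SVP, the barrier counted from the minimum at the reactant end of the path; 0.5 kcal/mol or less counts as about the same. For the loss of the two hydrogens from C7 and C9, the calculation gives a barrier of 45.8 kcal/mol in the gas phase. With the conductor-like model, acetonitrile lowers the barrier by 1.2 kcal/mol; toluene lowers it by 0.7 kcal/mol. With SMD, acetonitrile lowers the barrier by 1.0 kcal/mol; toluene lowers it by 0.3 kcal/mol: the second counts as about the same as in the gas phase. The conductor-like model and SMD lie within 0.5 kcal/mol of each other in the barrier, for each solvent. The charges are IAO charges. The named atoms are the ring carbons C7, C4, C3 and C9 and the hydrogens H7 and H9, and at them H7-H9 forms, H7-C7 and C9-H9 break, C7-C4 and C3-C9 rise to double bonds, and C4-C3 drops to a single bond. At the transition state the named atoms bear 0.21 e less charge, signs aside, than at the reactant end of the path. Of every 100 steps computed alike whose named atoms bear over 0.10 e less charge, signs aside, at the transition state, acetonitrile in the conductor-like model lowers the barrier in 31, leaves it about the same in 36 and raises it in 33: this step is one of the 31 with the lower barrier; in SMD acetonitrile lowers this step's barrier.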